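`C[C:2]1=[CH:1][CH2:3][CH:5]=[C:4](C(F)F)[CH2:10]1`

A methyl group on C2 and a difluoromethyl group on C4 flank the reacting atom C10 in `C[C:2]1=[CH:1][CH2:3][CH:5]=[C:4](C(F)F)[CH2:10]1>>C[c:2]1[cH:1][cH:3][cH:5][c:4](C(F)F)[cH:10]1.[H][H]`. The step drawn here, read from left to right, is a loss of dihydrogen from a cyclohexa-1,4-diene to an arene.

What else sits at the reacting atoms? C3, the other reacting atom, stands between C1 and C5, and each of these two carbons bears one hydrogen. C3 and C10 are the two methylene carbons of the six-membered ring of the reactant, and they lie opposite each other across it. The ring double bonds are C1-C2 and C4-C5, so each double bond joins a neighbour of C3 to a neighbour of C10.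

Which bonds change? Two bonds break, C3-H3 and C10-H10, one on each methylene carbon. One bond forms, H3-H10, and it joins the two departing hydrogens into dihydrogen.

What is new in the product? The six ring carbons now make up a benzene ring, and C3 and C10 each bear one hydrogen.

Both barriers are electronic energies in the gas phase, counted from the reactant at its lowest located minimum, on geometries from B3LYP-D3(BJ)/def2-SVP. Between M06-2X/def2-TZVP and ωB97M-V/def2-TZVP this step's barrier moves by -0.9 kcal/mol: from 52.7 kcal/mol to 51.8 kcal/mol. Of its class 100 steps are computed alike: for them that move has a median of -0.8 kcal/mol, and eight of ten lie between -1.0 kcal/mol and -0.4 kcal/mol: this step lies inside that span. The barrier at ωB97M-V/def2-TZVP of a next step computed alike is estimated by its barrier at M06-2X/def2-TZVP with the class's median added, give or take 0.4 kcal/mol: eight of ten or more of the counted steps lay inside. With nothing added this step's barriers at M06-2X/def2-TZVP and at ωB97M-V/def2-TZVP lie 0.9 kcal/mol apart; the class's median added gives a sum of 51.9 kcal/mol, 0.1 kcal/mol away: within the allowance. This step is one of the 100 steps counted.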